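The first thought of a forecaster who sees only the structures would go to the three nitrogens of one molecule and the two alkyne carbons of the other. The step as drawn is `CS(=O)(=O)[N:9]=[N+:6]=[N-:7].c1cc([C:1]#[CH:3])ccn1>>CS(=O)(=O)[n:9]1[n:6][n:7][c:1](-c2ccncc2)[cH:3]1`. As drawn, from left to right, this step is a 1,3-dipolar cycloaddition of an azide to an alkyne. Partner A is `CS(=O)(=O)[N:9]=[N+:6]=[N-:7]`, which bears N6, N7 and N9, and partner B is `[CH:3]#[C:1]c1ccncc1`, which bears C1 and C3. In partner A the nitrogens form a chain, N9, N6, N7, and N9 carries the methylsulfonyl group. In partner B, C3 is the terminal alkyne carbon and bears the hydrogen, while C1 bears the pyridine ring. N9-C3 forms at one end of the chain and N7-C1 forms at the other. The product `CS(=O)(=O)n1cc(-c2ccncc2)nn1` is a five-membered ring with the methylsulfonyl group on a ring nitrogen and the pyridine ring on a ring carbon.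

The forecaster reasoned that the methylsulfonyl group should withdraw strongly from the azide unit and lower its unoccupied orbitals. That should make this azide a more reactive partner than an alkyl or aryl azide. The forecaster argued that the pyridine ring should withdraw electrons as well and extend conjugation with C1. The alkyne would then be no electron-rich partner. The step should draw its drive from orbital overlap around the cyclic array and from the gain of forming the new ring. The forecaster judged the height of the barrier from these points. N9 should come closer to C3 because that carbon bears only the hydrogen. The pyridine ring should keep N7 a little farther from C1 through its size and its conjugation. The forecaster expected both forming bonds to be long at the transition state. Ring formation should release a great deal of energy, so the transition state should resemble the reactants. Azide and alkyne would each be only slightly bent there, and the forecaster concluded that the transition state would be early.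

For the calculation, unless something else is named, barriers are counted from the separated molecules and given in electronic energy, in the gas phase, at ωB97M-V/def2-TZVP//B3LYP-D3(BJ)/def2-SVP. The frontier orbitals of the separated molecules are the natural place to begin. Partner A has the HOMO of partner A at -8.2 eV at B3LYP-D3(BJ)/def2-SVP and the LUMO of partner A at -2.1 eV at B3LYP-D3(BJ)/def2-SVP. Partner B has the HOMO of partner B at -7.2 eV at B3LYP-D3(BJ)/def2-SVP and the LUMO of partner B at -1.7 eV at B3LYP-D3(BJ)/def2-SVP. Pairing these across the two molecules leads to the next statement: the gap from the HOMO of partner B to the LUMO of partner A at B3LYP-D3(BJ)/def2-SVP, 5.1 eV, is smaller than the gap from the HOMO of partner A to the LUMO of partner B at B3LYP-D3(BJ)/def2-SVP, 6.6 eV.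

The step as a whole carries a reaction energy that comes to -67.1 kcal/mol between the separate, relaxed molecules of the two sides, in electronic energy at ωB97M-V/def2-TZVP//B3LYP-D3(BJ)/def2-SVP in the gas phase. The climb to the saddle point has two parts, the cost of bending the molecules and the return from their contact. The electronic distortion energy of partner A at B3LYP-D3(BJ)/def2-SVP in the gas phase, 21.9 kcal/mol, is larger than that of partner B, 8.3 kcal/mol. Contact at the saddle point brings an electronic interaction energy of -15.6 kcal/mol between the two distorted partners at the transition state at B3LYP-D3(BJ)/def2-SVP in the gas phase. The 21.9 kcal/mol of electronic energy to distort partner A, the 8.3 kcal/mol of electronic energy to distort partner B and the electronic interaction energy of -15.6 kcal/mol between them add up to the barrier of 14.6 kcal/mol in electronic energy above the separated molecules at B3LYP-D3(BJ)/def2-SVP in the gas phase. One set of structures, the saddle point and the minima on both sides as optimised at B3LYP-D3(BJ)/def2-SVP, gives a barrier in electronic energy above the separated molecules in the gas phase of 14.6 kcal/mol at B3LYP-D3(BJ)/def2-SVP, 18.3 kcal/mol at M06-2X/6-31G(d), 14.5 kcal/mol at PBE0-D3(BJ)/def2-SVP, 18.9 kcal/mol at ωB97X-D/def2-SVP and 20.4 kcal/mol at ωB97M-V/def2-TZVP. The blind forecast of 15.5 kcal/mol for the barrier in electronic energy above the separated molecules at ωB97M-V/def2-TZVP//B3LYP-D3(BJ)/def2-SVP in the gas phase came out 4.9 kcal/mol too low.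

The geometry at the top of the climb comes next. The path has a single stage, and the saddle point has a single imaginary frequency of 433i cm-1. The motion in that mode involves both new bonds: N9-C3 makes up 46% of the stretching of the two forming bonds in the imaginary mode, and N7-C1 makes up 54% of the stretching of the two forming bonds in the imaginary mode. The structure itself has N9-C3 measuring 2.13 Å at the transition state. For the bond to the terminal carbon, the forecast of 2.18 Å for N9-C3 came out 0.05 Å too long, which counts as a hit. The structure also has N7-C1 measuring 2.24 Å. For the bond to the carbon with the pyridine ring, the forecast of 2.30 Å for N7-C1 came out 0.06 Å too long, which counts as a hit. The ring closes with N9-C3 measuring 1.36 Å at the product end of the path and N7-C1 measuring 1.38 Å.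

Electron counts give the remaining view of the saddle point. By bond order is meant the Wiberg bond order in the IAO basis, by charge the IAO charge, at B3LYP-D3(BJ)/def2-SVP. Partner A has taken up 0.03 e of charge at the transition state, and partner B has given up 0.03 e of charge at the transition state. The new bonds stand at N9-C3 with a bond order of 0.30 at the transition state and N7-C1 with a bond order of 0.28. The bonds of the azide unit and the alkyne stand at N6-N7 with a bond order of 2.19 and C3-C1 with a bond order of 2.48. N9-C3 has made 24% of its change in bond order, and N7-C1 has made 22% of its change in bond order. N9-C3 and N7-C1 are about equally far along at the transition state. The two forming bonds have made 23% of their change in bond order on average at the transition state. The blind forecast that the transition state would be early holds: the transition state is early.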